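To the forecaster, the labelled reaction `C[CH:8]([C:1]#N)[C:2](O)(O)[OH:9]>>C[CH:8]=[C:2](O)O.N#[C:1][OH:9]` looked like an exchange among four atoms, in which the hydroxyl oxygen would swing from one carbon to another while two old bonds give way. The drawn structures say what has to happen. In `C[CH:8]([C:1]#N)[C:2](O)(O)[OH:9]` the carbon C8 carries a methyl group, the cyano carbon C1 and the carbon C2, and C2 carries three hydroxyl groups, one of them through O9. On the product side stand `C[CH:8]=[C:2](O)O` and `N#[C:1][OH:9]`. O9-C1 forms, C8-C1 breaks, C2-O9 breaks, and C2-C8 rises to a double bond. The reacting atoms C8, C1, O9 and C2 form a ring of four atoms at the transition state.

The forecaster reasoned that so tight a ring would give the new oxygen-carbon bond poor overlap at the linear cyano carbon. It thought that a cyano group should leave a saturated carbon only reluctantly. The forecaster pictured two sigma bonds giving way while only an incomplete new bond and a nascent pi bond would pay for them. Some relief was expected from the two remaining hydroxyl groups on C2 and from the methyl group on C8. On balance a demanding activation was expected. The forecaster assumed that the products would not lie much below the reactant, so the saddle point should sit midway along the path. It reasoned further that breaking would run ahead of making in this ring, so that the breaking carbon-carbon bond should be strongly stretched and the forming oxygen-carbon bond should still be long.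

The geometry of the optimised saddle point comes before any energy. It is characterised by a single imaginary frequency of 482i cm-1. The forming bond is the natural place to start: the structure has O9-C1 at 1.64 Å at the transition state, on its way to O9-C1 at 1.28 Å at the product end of the path. For this distance, the blind forecast of 1.85 Å for O9-C1 at the transition state is 0.21 Å longer than the calculated value. The carbon-carbon bond to the cyano group starts with C8-C1 at 1.47 Å at the reactant end of the path, and the saddle point shows C8-C1 at 1.54 Å at the transition state. The forecast of 2.10 Å for C8-C1 is 0.56 Å longer than the calculated value. The third bond of the exchange is the one from C2 to the migrating oxygen, with C2-O9 at 1.40 Å at the reactant end of the path and C2-O9 at 2.18 Å at the transition state.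

Lengths alone do not say how much bonding remains, and a second measure is needed; the bond orders are of Wiberg's kind, in the IAO basis and the charges are IAO charges, at B3LYP-D3(BJ)/def2-SVP. By this measure the bond order of C8-C1 at the transition state, 0.88, is larger than that of C2-O9, 0.22, while the new bond shows a bond order of 0.57 for O9-C1 at the transition state. Expressed as progress, C2-O9 has covered 80% of the way to its product bond order, O9-C1 has covered 46% of the way to its product bond order, and C8-C1 has covered 15% of the way to its product bond order. The bond between the two carbons that end up as the alkene has a bond order of 1.01 for C2-C8. The motion across the saddle point is distributed in its own way: of the stretching of the three forming and breaking bonds in the imaginary mode, O9-C1 makes up 61%, and of the stretching of the three forming and breaking bonds in the imaginary mode, C8-C1 makes up 6%. Following the path to both sides, the path runs in two stages through a single transition state, with no minimum between them; along the path C2-O9 changes before C8-C1, and along the path O9-C1 changes before C8-C1. The migrating oxygen goes from O9 with a charge of -0.55 e at the reactant end of the path to O9 with a charge of -0.65 e at the transition state.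

Where the saddle point lies between the two ends is read from the average, and the three forming and breaking bonds have made 47% of their change in bond order on average. On that question, the blind forecast that the transition state would be central holds: the saddle point is central.

The energies remain, and what follows is electronic energy at ωB97M-V/def2-TZVP on geometries from B3LYP-D3(BJ)/def2-SVP in the gas phase wherever nothing else is named, with each barrier counted from the minimum at the reactant end of the path. The two minima are separated by a reaction energy of 32.1 kcal/mol in electronic energy between the minima at the two ends of the path at ωB97M-V/def2-TZVP//B3LYP-D3(BJ)/def2-SVP in the gas phase. For the climb itself, two other functionals are evaluated on the same geometries, giving a 66.9 kcal/mol barrier in electronic energy above the minimum at the reactant end of the path at B3LYP-D3(BJ)/def2-SVP in the gas phase and a 73.5 kcal/mol barrier in electronic energy above the minimum at the reactant end of the path at M06-2X/def2-TZVP//B3LYP-D3(BJ)/def2-SVP in the gas phase. The reference treatment yields a 69.8 kcal/mol barrier in electronic energy above the minimum at the reactant end of the path at ωB97M-V/def2-TZVP//B3LYP-D3(BJ)/def2-SVP in the gas phase. Regarding the height, the blind forecast of 52.0 kcal/mol for the barrier in electronic energy above the minimum at the reactant end of the path at ωB97M-V/def2-TZVP//B3LYP-D3(BJ)/def2-SVP in the gas phase lies 17.8 kcal/mol under the calculated value.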